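`FC(F)(F)/[CH:3]=[CH:7]/[CH:5]=[CH2:4].CCC(=O)/[CH:8]=[CH:1]\C`

Six atoms make up the ring in which the bonds change, C1, C8, C3, C7, C5 and C4, in the reaction `FC(F)(F)/[CH:3]=[CH:7]/[CH:5]=[CH2:4].CCC(=O)/[CH:8]=[CH:1]\C>>CCC(=O)[C@@H:8]1[C@@H:3](C(F)(F)F)[CH:7]=[CH:5][CH2:4][C@@H:1]1C`. The step drawn here, read from left to right, is a Diels-Alder reaction. Start with the left-hand side. The four-carbon chain C3, C7, C5, C4 carries the trifluoromethyl group on C3, and its two double bonds are C3-C7 and C5-C4. The partner has its double bond between C8 and C1, with the propanoyl group on C8 and a methyl group on C1. Comparing the two sides of the drawing, C4-C1 forms and C3-C8 forms. C1-C8 drops to a single bond. C7-C3 and C4-C5 each drop to a single bond, and C5-C7 rises to a double bond. The product is a ring of six carbons, with the propanoyl group on C8 and its neighbours C3 and C1 bearing the trifluoromethyl and methyl groups. The saddle point on this path is exo, with the carbonyl of the propanoyl group s-cis to the reacting C1-C8 double bond.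

For anyone planning this reaction, the questions are plain. How high is the barrier? From which starting point is it counted? How far does the figure move when the method for the energy changes?

Here the level is ωB97M-V/def2-TZVP//B3LYP-D3(BJ)/def2-SVP in the gas phase, energies are told in electronic energy and a barrier is measured from the separated molecules, save where something else is named. The calculation arrives at a 19.7 kcal/mol barrier at ωB97M-V/def2-TZVP//B3LYP-D3(BJ)/def2-SVP in the gas phase, in electronic energy, above the separated molecules. The two partners also form a complex, the minimum at the reactant end of the path, and the count can begin there. That count comes to a 23.2 kcal/mol barrier at ωB97M-V/def2-TZVP//B3LYP-D3(BJ)/def2-SVP in the gas phase, in electronic energy, above the complex of the two partners.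

The geometries themselves come from another method, and the two starting points can be set apart there as well. Counted from the complex of the two partners the barrier in electronic energy at B3LYP-D3(BJ)/def2-SVP in the gas phase is 5.3 kcal/mol higher than counted from the separated molecules. Keep basis-set superposition in mind: with a double-zeta basis, partners that sit close use each other's basis functions, so the complex and the saddle point both come out a few kcal/mol too low relative to the separated molecules.

Now keep the geometries fixed and change only the method for the energy. What does that do to the barrier? On the geometries optimised at B3LYP-D3(BJ)/def2-SVP, the saddle point's and those of the minima on both sides, the barrier in electronic energy above the separated molecules in the gas phase comes to 12.6 kcal/mol at B3LYP-D3(BJ)/def2-SVP, 23.8 kcal/mol at B3LYP/6-31G(d), 11.5 kcal/mol at PBE0-D3(BJ)/def2-SVP, 19.3 kcal/mol at ωB97X-D/6-311+G(d,p) and 19.7 kcal/mol at ωB97M-V/def2-TZVP. Taking the entries one by one, set against B3LYP-D3(BJ)/def2-SVP, B3LYP/6-31G(d)//B3LYP-D3(BJ)/def2-SVP raises the barrier, counted from the separated molecules, by 11.2 kcal/mol; both barriers are in electronic energy in the gas phase. Next, set against B3LYP-D3(BJ)/def2-SVP, PBE0-D3(BJ)/def2-SVP//B3LYP-D3(BJ)/def2-SVP lowers the barrier, counted from the separated molecules, by 1.1 kcal/mol; both barriers are in electronic energy in the gas phase. Then, set against B3LYP-D3(BJ)/def2-SVP, ωB97X-D/6-311+G(d,p)//B3LYP-D3(BJ)/def2-SVP raises the barrier, counted from the separated molecules, by 6.7 kcal/mol; both barriers are in electronic energy in the gas phase.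

Where does the step lead? The step comes out with a reaction energy of -38.9 kcal/mol at B3LYP-D3(BJ)/def2-SVP in the gas phase, in electronic energy, between the minima at the two ends of the path. The path ends with a reaction energy of -42.6 kcal/mol at ωB97M-V/def2-TZVP//B3LYP-D3(BJ)/def2-SVP in the gas phase, in electronic energy, between the minima at the two ends of the path.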